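How far does the barrier of this one step differ from level to level of theory, with one set of geometries throughout?

The structures as drawn are `C[N+:1](=[CH2:6])[N-:7]C(=O)C(F)(F)F.CS[C:9]#[C:3]C>>CS[C:9]1=[C:3](C)[CH2:6][N:1](C)[N:7]1C(=O)C(F)(F)F`. On the left, N1 bears a methyl group, carries the formal positive charge and is doubly bonded to C6, a methylene end with nothing but two hydrogens besides N1. Its neighbour N7 carries the formal negative charge and bears a carbonyl group, which in turn bears a trifluoromethyl group. In the other molecule, C9 bears the sulfur of a methylthio group, and C3, triply bonded to C9, bears a methyl group. Two new bonds form, C6-C3 and N7-C9. C6-N1 drops to a single bond, and C3-C9 is drawn as a double bond on the right. The product holds a ring of five atoms: C9, C3, C6, N1 and N7. As drawn, from left to right, this step is a 1,3-dipolar cycloaddition of an azomethine imine to an alkyne.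

The saddle point and the minima on both sides were optimised at B3LYP-D3(BJ)/def2-SVP, and every other level is a single point on those geometries. What does each other level do to the barrier? How high does the barrier stand at each of them, and what reaction energy belongs to each?

The setting, unless another is named: electronic energy, B3LYP-D3(BJ)/def2-SVP, the gas phase, with a barrier measured from the separated molecules. The levels run from a change of basis set alone to a change of functional as well. From B3LYP-D3(BJ)/def2-SVP to B3LYP-D3(BJ)/6-31G(d)//B3LYP-D3(BJ)/def2-SVP the barrier, counted from the separated molecules, falls by 1.4 kcal/mol; both barriers are in electronic energy in the gas phase. Next, from B3LYP-D3(BJ)/def2-SVP to M06-2X/6-311+G(d,p)//B3LYP-D3(BJ)/def2-SVP the barrier, counted from the separated molecules, rises by 4.9 kcal/mol; both barriers are in electronic energy in the gas phase. Last, from B3LYP-D3(BJ)/def2-SVP to ωB97X-D/6-311+G(d,p)//B3LYP-D3(BJ)/def2-SVP the barrier, counted from the separated molecules, rises by 5.4 kcal/mol; both barriers are in electronic energy in the gas phase.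

As for the height of the saddle point, the barrier in electronic energy above the separated molecules in the gas phase, always with the saddle point and the minima on both sides as optimised at B3LYP-D3(BJ)/def2-SVP, comes to 6.1 kcal/mol at B3LYP-D3(BJ)/def2-SVP, 4.7 kcal/mol at B3LYP-D3(BJ)/6-31G(d), 11.0 kcal/mol at M06-2X/6-311+G(d,p) and 11.5 kcal/mol at ωB97X-D/6-311+G(d,p).

What separates the two ends of the step? The calculation finds a reaction energy of -59.4 kcal/mol at B3LYP-D3(BJ)/def2-SVP in the gas phase, in electronic energy, between the separate, relaxed molecules of the two sides. Next comes a reaction energy of -59.4 kcal/mol at B3LYP-D3(BJ)/6-31G(d)//B3LYP-D3(BJ)/def2-SVP in the gas phase, in electronic energy, between the separate, relaxed molecules of the two sides. Then come a reaction energy of -56.3 kcal/mol at M06-2X/6-311+G(d,p)//B3LYP-D3(BJ)/def2-SVP in the gas phase, in electronic energy, between the separate, relaxed molecules of the two sides and a reaction energy of -57.4 kcal/mol at ωB97X-D/6-311+G(d,p)//B3LYP-D3(BJ)/def2-SVP in the gas phase, in electronic energy, between the separate, relaxed molecules of the two sides.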